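`N#C[C:2]1=[CH:1][CH:8]=[CH:3]C1.COC[C:4](C)=[S:9]>>COC[C@@:4]1(C)[C@H:3]2C[C@:2](C#N)([CH:1]=[CH:8]2)[S:9]1`

`N#C[C:2]1=[CH:1][CH:8]=[CH:3]C1.C[C:4](c1ncco1)=[S:9]>>C[C@:4]1(c2ncco2)[C@H:3]2C[C@:2](C#N)([CH:1]=[CH:8]2)[S:9]1`

The two reactions drawn here belong to one class: read from left to right, each is a hetero-Diels-Alder reaction of a diene with a thiocarbonyl compound.

One swap separates the two drawings: the methoxymethyl member has a methoxymethyl group on C4 where the oxazol-2-yl member has an oxazol-2-yl ring. Note to self: the diene is the same molecule in both, a cyclopentadiene carrying a cyano group on C2. Walk the ring: C2 is double-bonded to C1, C1 is joined to C8, C8 is double-bonded to C3, and a methylene closes C3 back to C2. C2 and C3 are the diene's ends, C1 and C8 its inner carbons. The partner in each is a thioketone with the double bond C4-S9, and C4 bears a methyl group plus the changed group. In the methoxymethyl member that group is a methylene linked to a methoxy oxygen; in the oxazol-2-yl member it is a five-membered ring with one nitrogen and one oxygen, attached through the carbon between them.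

Two bonds form in both: C3-C4 and C2-S9. No bond breaks outright. C4-S9 drops to a single bond, as do C1-C2 and C3-C8, and C8-C1 rises to a double bond. The changed group sits directly on C4, a reacting atom: one end of the new bond C3-C4. Each product is a bridged bicycle with C2 and C3 as bridgeheads, linked by the pair S9 and C4, by the pair C1 and C8, and by the methylene. The cyano group sits on C2, and C4 holds the methyl group and the changed group.

For either member a barrier is the height above the separated molecules; the energies at both levels rest on the geometries optimised at B3LYP-D3(BJ)/def2-SVP; all barriers here are electronic energies in the gas phase; which barrier is the lower is said only for gaps over 1.0 kcal/mol.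

At B3LYP-D3(BJ)/def2-SVP one finds a barrier of 4.0 kcal/mol for the methoxymethyl member and of 6.4 kcal/mol for the oxazol-2-yl member; the methoxymethyl member's is the lower by 2.4 kcal/mol.

The methoxymethyl member comes to a barrier of 8.6 kcal/mol at B3LYP-D3(BJ)/def2-TZVP, the oxazol-2-yl member to one of 10.8 kcal/mol; between the two lies a gap of 2.2 kcal/mol, the methoxymethyl member being the lower.

The change from B3LYP-D3(BJ)/def2-SVP to B3LYP-D3(BJ)/def2-TZVP moves the methoxymethyl member's barrier by +4.6 kcal/mol and the oxazol-2-yl member's by +4.4 kcal/mol: the gap (the oxazol-2-yl member's barrier less the methoxymethyl member's) goes from +2.4 kcal/mol to +2.2 kcal/mol and so moves by 0.2 kcal/mol.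

Taking the counted pairs of the class together, 80 pairs of 107 reactions, 3.5 kcal/mol is the median size of a barrier's move and 0.2 kcal/mol that of a gap's; eight of ten gaps move by 0.5 kcal/mol or less; where the gap is called at B3LYP-D3(BJ)/def2-SVP, in 57 pairs, the order holds at B3LYP-D3(BJ)/def2-TZVP in 56, turns in none and is too close to call in 1; the class's count takes in this pair too.

Where a further pair of the class comes in, the gap at B3LYP-D3(BJ)/def2-SVP carries over to B3LYP-D3(BJ)/def2-TZVP as it is, within 0.5 kcal/mol in eight cases of ten; the barriers themselves move at least twice as far: 3.5 kcal/mol in the median against 0.2 kcal/mol; these numbers leave aside how near either level comes to the truth.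

Worked on this pair: a move of 0.2 kcal/mol, within the allowance of 0.5 kcal/mol; the pair's order holds: the methoxymethyl member has the lower barrier at B3LYP-D3(BJ)/def2-SVP and at B3LYP-D3(BJ)/def2-TZVP.

How often such an estimate holds was counted on some computed cases of the class; for further cases it may hold less often.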